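A: The step as drawn is `c1[n:7]cc(-n2nnc(c2)-c2ccc(C(O)=O)cc2)cc1-c1ccccc1.C[CH2:8][Br:4]>>c1ccccc1-c1cc(-n2nnc(-c3ccc(C(=O)O)cc3)c2)c[n+:7](c1)[CH2:8]C.[Br-:4]`. N7 is the ring nitrogen of the substrate, and both carbons next to it carry hydrogen. The phenyl group and the triazole ring stand on the two carbons beyond those. C8 carries a methyl group, two hydrogens and Br4.

B: Which bonds change?

A: N7-C8 forms and C8-Br4 breaks. In the products N7 carries a positive formal charge and Br4 is a bromide anion.

A: The drawing shows an SN2 attack on an alkyl halide by the ring nitrogen of a pyridine-type heteroarene.

B: How high is the saddle point, then, and which number deserves the name barrier? Does the kind of energy matter? Does the zero?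

A: Take one convention: the zero is the isolated molecules, in gas-phase electronic energy, except where stated. A neural network potential named OrbMol v2 gave geometries and energies. The calculation gives the step a 31.7 kcal/mol barrier, in electronic energy, above the isolated molecules. The path was traced from one initial conformer.

B: And what does free energy do to that? How are the soft vibrations handled?

A: Low modes after Grimme means that each vibration's entropy lies between that of a harmonic oscillator and that of a free rotor, the softer vibration lying closer to the rotor, while zero-point energy and enthalpy stay harmonic. In that treatment this step has a 44.2 kcal/mol barrier, in free energy (Grimme's treatment of low modes, at 298 K and 1 atm), above the isolated molecules.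

B: How large is the shift?

A: The barrier measured from the separate molecules rises by 12.5 kcal/mol when free energy replaces electronic energy.

B: Is the zero open to choice as well?

A: Yes, the two partners offer a second zero. There the step has a 34.1 kcal/mol barrier, in electronic energy, above the complex of both partners. From the two partners' complex the electronic barrier is 2.4 kcal/mol higher than from the separate molecules.

B: And the free-energy counterpart?

A: It comes out as a 36.2 kcal/mol barrier, in free energy, above the complex of both partners. The potential imitates ωB97M-V in def2-TZVPD.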